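How far along its path does the saddle point of this step lie, and does the step go with its class?

Let us begin with what sits on and next to the reacting atoms, reading it from the reaction as drawn: `Fc1c(F)c(F)c([C:6]#[N+:8][S-:9])c(F)c1F.CC(C)(C)[C:4]#[CH:5]>>CC(C)(C)[c:4]1[c:6](-c2c(F)c(F)c(F)c(F)c2F)[n:8][s:9][cH:5]1`. Two molecules stand on the left. In the nitrile sulfide `Fc1c(F)c(F)c([C:6]#[N+:8][S-:9])c(F)c1F`, C6 carries a pentafluorophenyl group: a benzene ring with fluorine on all five of its remaining positions, including both ring carbons next to the point of attachment. C6 is joined by a triple bond to N8, and N8 is bonded to the terminal sulfur, S9. As drawn, N8 has the formal positive charge and S9 the formal negative charge. In the alkyne `[CH:5]#[C:4]C(C)(C)C`, C4 carries a tert-butyl group, whose central carbon bears three methyl groups, and C5, at the other end of the triple bond, carries one hydrogen.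

As drawn, from left to right, this step is a 1,3-dipolar cycloaddition of a nitrile sulfide to an alkyne.

Now for the bonds. Two bonds form. One new bond is C6-C4, which joins the carbon bearing the fluorinated ring to the carbon bearing the tert-butyl group. The other new bond is S9-C5, which joins the terminal sulfur to the carbon bearing the hydrogen. No bond breaks as drawn. C6-N8 is a triple bond on the left and a bond of the ring on the right. C4-C5 is likewise a triple bond on the left and a bond of the ring on the right. The fluorine atoms and the tert-butyl group take part in none of the bonds that change, and all of them reappear in the one product. The product is drawn with no formal charge. It has a five-membered ring holding one sulfur, one nitrogen and three carbon atoms. In that ring, the tert-butyl group on C4 and the pentafluorophenyl group on C6 stand on neighbouring atoms, and the hydrogen remains on C5, which is bonded to S9. N8 lies between C6 and S9.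

At B3LYP-D3(BJ)/def2-SVP in the gas phase: electronic energies, counted from the complex of the two partners; a bond's progress is the share made of its change in Wiberg bond order between the path's two ends. 19.6 kcal/mol is the barrier, -69.6 kcal/mol the reaction energy. The saddle point in numbers: C6-C4 2.46 Å (bond order 0.22) and S9-C5 2.60 Å (bond order 0.27). At the saddle point the two forming bonds have come 20% of their way on the mean; its class, 205 steps computed alike, has a median of 18%, with eight of ten from 16% to 20%: this step lies at the upper edge of that span, within a point of its end. Cut in two at their median reaction energy, -75.4 kcal/mol, these steps part so: the more downhill half has its saddle points at a median of 17%, the other half at 19%: in this class the bonds have come less far at the saddle points of the more downhill steps; this step is of the less downhill half. Three classes, computed alike and ordered by their median reaction energies, each with that median and, behind it, the median of how far the bonds have come at its saddle points: this step's own class, 205 steps: -75.4 kcal/mol, 18%; 614 steps of the kind a hetero-Diels-Alder reaction of a diene with a heterodienophile: -15.4 kcal/mol, 43%; 284 steps of the kind a four-electron ring opening of a 1-azetine: -6.2 kcal/mol, 46%. In this step's class the bonds have come within 2 points of the class's median in eight of ten or more of the steps: so much to allow for on a next step of the class; less far the more downhill that next step is. B3LYP-D3(BJ)/def2-SVP puts this step's reaction energy too high: on the same geometries ωB97M-V/def2-TZVP gives -80.5 kcal/mol. At ωB97M-V/def2-TZVP the median reaction energy for this step's class would be about -83 kcal/mol in place of -75.4 kcal/mol.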